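In `C[C:2]([C-:5](C#N)[N+:8](c1ccccc1)=[CH2:3])=[O:6]>>C[C:2]1=[C:5](C#N)[N:8](c2ccccc2)[CH2:3][O:6]1` the bond to be made is C3-O6, between the methylene carbon on N8 and the acyl oxygen, and none has to be broken outright. Around it the drawing rearranges: N8-C3 drops to a single bond, C2-O6 drops to a single bond, and C5-C2 rises to a double bond. In the reactant N8 carries a formal positive charge and C5 a formal negative charge, with the cyano group on C5 and the phenyl group on N8. The product carries no formal charge and holds a five-membered ring, with the methyl and cyano groups on its carbon-carbon double bond.

The step drawn here, read from left to right, is a ring closure of an acyl azomethine ylide to a 4-oxazoline.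

How high is the saddle point on the way to that ring? Does its height stay one number when the kind of energy changes? From which point on the path does the count start?

The setting, unless another is named: electronic energy, ωB97M-V/def2-TZVP//B3LYP-D3(BJ)/def2-SVP, the gas phase, with a barrier measured from the reactant at its lowest located minimum. The climb to the saddle point comes out as a 5.0 kcal/mol barrier above the reactant at its lowest located minimum, in electronic energy at ωB97M-V/def2-TZVP//B3LYP-D3(BJ)/def2-SVP in the gas phase.

How does that figure move as further terms join the bare electronic energy? The first term brings a 5.3 kcal/mol barrier above the reactant at its lowest located minimum, in electronic energy with zero-point energy at ωB97M-V/def2-TZVP//B3LYP-D3(BJ)/def2-SVP in the gas phase. The enthalpy of activation is the enthalpy of the saddle point minus that of the reactant, at a stated temperature. The next kind places the saddle point at a 4.7 kcal/mol barrier above the reactant at its lowest located minimum, in enthalpy at ωB97M-V/def2-TZVP//B3LYP-D3(BJ)/def2-SVP in the gas phase. Free energy comes next, with a 6.4 kcal/mol barrier above the reactant at its lowest located minimum, in free energy (harmonic, 1 atm) at ωB97M-V/def2-TZVP//B3LYP-D3(BJ)/def2-SVP in the gas phase. A change of standard state brings a 6.4 kcal/mol barrier above the reactant at its lowest located minimum, in free energy (harmonic, 1 M) at ωB97M-V/def2-TZVP//B3LYP-D3(BJ)/def2-SVP in the gas phase. A different treatment of the low modes yields a 5.9 kcal/mol barrier above the reactant at its lowest located minimum, in free energy (low modes after Grimme, 1 atm) at ωB97M-V/def2-TZVP//B3LYP-D3(BJ)/def2-SVP in the gas phase. That treatment at the other standard state brings a 5.9 kcal/mol barrier above the reactant at its lowest located minimum, in free energy (low modes after Grimme, 1 M) at ωB97M-V/def2-TZVP//B3LYP-D3(BJ)/def2-SVP in the gas phase.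

And the starting point of the count? The minimum at the reactant end of the path offers a start of its own, with a 4.9 kcal/mol barrier above the minimum at the reactant end of the path, in electronic energy at ωB97M-V/def2-TZVP//B3LYP-D3(BJ)/def2-SVP in the gas phase.

The step ends with a reaction energy that comes to -12.6 kcal/mol between the minima at the two ends of the path, in electronic energy at ωB97M-V/def2-TZVP//B3LYP-D3(BJ)/def2-SVP in the gas phase. The step also shows a reaction energy that comes to -8.0 kcal/mol between the minima at the two ends of the path, in electronic energy at B3LYP-D3(BJ)/def2-SVP in the gas phase.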